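`[H]/N=C(/C)N/[NH+:2]=[C-:7]/[H].C=[CH2:3]`

To the forecaster, the step looked like the insertion of a carbene-like carbon into a vinylic carbon-hydrogen bond. The drawn structures show what has to happen. C7 carries a formal negative charge and is joined to N2, which carries a formal positive charge. In the alkene, the C3-H3 bond breaks. On the other side, C7-H3 forms and C7-C3 forms, so C7, C3 and H3 make up a ring of three atoms at the saddle point. To name the two molecules, partner A is `[H]/[C-:7]=[NH+:2]/N/C(C)=N\[H]`, which bears N2 and C7, and partner B is `C=[CH2:3]`, which bears C3 and H3.

The forecaster reasoned that the filled orbital on C7 would act as a nucleophile and that the empty orbital would be quenched by donation from the neighbouring nitrogen. It reasoned that the natural contact would therefore be between C7 and the vinylic hydrogen, much like a proton transfer. The forecaster thought that vinylic hydrogens would be tightly bound and not especially acidic. It expected, too, that the stabilization of the ylide by nitrogen would have to be given up as C7 rehybridizes, so the barrier should lie above that of a bare carbene. The forecaster argued that the release of energy in the step should keep the geometry of the transition state from being late. It expected the breaking bond to be appreciably stretched all the same, while the new carbon-carbon bond should remain long. Weighing both coordinates, the forecaster concluded that the transition state would be central.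

Now the calculation. It locates a saddle point with a single imaginary frequency of 1231i cm-1, and the path has a single stage. The geometry there shows lengths of 1.22 Å for C7-H3 and 2.19 Å for C7-C3 and 1.40 Å for C3-H3 at the transition state. For reference, the calculation gives a C3-H3 distance of 1.10 Å at the reactant end of the path, and a C7-C3 distance of 1.51 Å at the product end of the path. How far each bond has changed needs a definition: by bond order is meant the Wiberg bond order in the IAO basis, by charge the IAO charge, at B3LYP-D3(BJ)/def2-SVP. With that in hand, C3-H3 stands at 64% of its change in bond order at the transition state, and C7-H3 stands at 63% of its change in bond order. For the carbon-carbon bond, C7-C3 stands at 50% of its change in bond order. Over the whole ring, on average the three forming and breaking bonds stand at 59% of their change in bond order. The calculation also gives a synchronicity of 0.93 at the transition state. The motion along the imaginary mode can be divided among the bonds: of the stretching of the three forming and breaking bonds in the imaginary mode, C3-H3 makes up 76%.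

The energies need their convention: energies are given in electronic energy at ωB97M-V/def2-TZVP//B3LYP-D3(BJ)/def2-SVP in the gas phase, unless something else is named, and a barrier is counted from the complex of the two partners. The calculation gives a barrier of 29.7 kcal/mol in electronic energy above the complex of the two partners at ωB97M-V/def2-TZVP//B3LYP-D3(BJ)/def2-SVP in the gas phase. For the whole step it gives a reaction energy of -55.4 kcal/mol in electronic energy between the minima at the two ends of the path at ωB97M-V/def2-TZVP//B3LYP-D3(BJ)/def2-SVP in the gas phase. The cost of reaching the saddle-point shapes can be divided between the molecules: the electronic distortion energy of partner B at B3LYP-D3(BJ)/def2-SVP in the gas phase, 23.4 kcal/mol, is larger than that of partner A, 7.6 kcal/mol. Against this cost stands an electronic interaction energy of -9.9 kcal/mol between the two distorted partners at the transition state at B3LYP-D3(BJ)/def2-SVP in the gas phase.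

The verdicts can be taken item by item. On the height of the barrier: the blind forecast of 32.0 kcal/mol for the barrier in electronic energy above the complex of the two partners at ωB97M-V/def2-TZVP//B3LYP-D3(BJ)/def2-SVP in the gas phase came out 2.3 kcal/mol too high. On the carbon-carbon distance: the blind forecast of 2.30 Å for C7-C3 at the transition state came out 0.11 Å too long, which counts as a hit. On the breaking bond: the forecast of 1.40 Å for C3-H3 came out exactly right, which counts as a hit. On the place of the saddle point along the path: the blind forecast that the transition state would be central holds: the transition state is central.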